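`O=C(O)c1cc2c([n:8]([c:5](-[c:4]3[c:2]([F:1])cc(OCc4c(ccc(c4)C(=O)N)-c4ccc(Cl)cc4)c[cH:9]3)[n:7]2)C2[CH2:6]CCCC2)cc1`

The walk begins at the primary amide on the first benzene ring. That ring carries a phenyl group with chlorine opposite its point of attachment, and on the neighbouring ring carbon a methylene group leads through an ether oxygen to a third ring. This third ring holds F1, and opposite the ether oxygen stands C4. From C4 one bond reaches C5 of a benzimidazole, whose fused benzene ring carries a carboxylic acid. N8 of the benzimidazole carries a cyclohexyl group, with H6 on the ring carbon next to the one bonded to N8. The moving part is C5-C4. No bond forms or breaks: this is a turn around the bond between two aromatic rings, through the flat form. Of the four atoms beside the axis, N7 is bare, N8 bears a branched alkyl carbon, C9 bears a hydrogen and C2 bears a fluorine. In the flat form N8 lines up with C9, and N7 with C2. The source of the energies and coordinates is OrbMol v2, which is a neural network potential.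

The forecaster, seeing only the drawing and the motion, took the flat form to bring two unfavourable contacts at once. On one side, H6 of the cyclohexyl group pressed against H9, and this was judged the main clash, though the forecaster allowed that the cyclohexyl could turn and the angles at N8 and C5 could splay outward to soften it. On the other side, F1 faced the lone pair of N7, a contact thought uncrowded but electrostatically repulsive. The forecaster considered this the better of the two flat arrangements, with the cyclohexyl meeting hydrogen rather than fluorine, and saw only a little conjugation returning to offset the strain. The minimum was therefore expected to be clearly twisted, somewhat beyond a simple unfluorinated analogue, with the cyclohexyl contact carrying the greater share of the barrier and the fluorine contact the rest.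

The potential approximates ωB97M-V with def2-TZVPD. The calculation follows the passage from the starting form through the top of the barrier to the final form. Gas-phase electronic energy is meant, counted from the first minimum. The passage carries a barrier of 9.8 kcal/mol. A single initial conformer lies behind the barrier. On the barrier the forecaster named 6.0 kcal/mol, which is 3.8 kcal/mol too low. The end minus the start comes to 0.7 kcal/mol, and the two count as level.

The twist of one ring against the other moves from about 85° through 2° at the top of the barrier to about 75°. On the twist at the start the forecaster gave 51°, which is about 34° too narrow. At the top of the barrier the torsion angle N8-C5-C4-C2 comes to 179°. The contacts named in the forecast appear at that same point as distances. Where N8 passes C9, H6···H9 closes to 1.86 Å at the top of the barrier. Where N7 passes C2, N7···F1 closes to 2.58 Å at the top of the barrier. C5-C4 stays at 1.48 Å throughout. In the starting form the angle N7-C5-C4 is 122°, at the top of the barrier 120°, in the final form 123°. Only this passage was computed, not the one that brings N8 past C2.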